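The forecaster thought first of the ring that these two molecules could close. The step as drawn: `C[C:7]([CH:5]=[CH2:4])=[CH2:1].CCOC(=O)[C:6]#[C:9]C(F)(F)F>>CCOC(=O)[C:6]1=[C:9](C(F)(F)F)[CH2:4][CH:5]=[C:7](C)[CH2:1]1`. As drawn, from left to right, this step is a Diels-Alder reaction with an alkyne as the dienophile. Turning an acyl group about its bond to the alkyne carbon can give more than one saddle point, and only one of them is given here, so its barrier is not shown to be the lowest; in a check of twelve reactions of ester and ketone alkynes (b3lyp-d3bj with def2-svp, three starts each, one group turned) two or three were found, the next about as high as the lowest on ten. To name the molecules, partner A is `[CH2:4]=[CH:5][C:7](=[CH2:1])C`, which bears C1, C4, C5 and C7, and partner B is `CCOC(=O)[C:6]#[C:9]C(F)(F)F`, which bears C6 and C9.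

Some things can be read straight off the drawing. C1 and C4 are the two end carbons of the four-carbon chain, and C7, next to C1, carries the methyl group. C6 carries the ester group and C9 carries the trifluoromethyl group. C4-C9 and C1-C6 are the new bonds, and the product ring has six atoms. C5-C7 rises to a double bond, while C4-C5 and C7-C1 drop to single bonds. C9-C6 is drawn triple on the left and double on the right.

The forecaster reasoned that the ester group and the trifluoromethyl group should both pull hard on the triple bond. It thought that this should make partner B a good partner for the reaction. The forecaster reasoned from the barriers of alkynes that carry an ester group alone. It judged that the second group should bring the barrier down somewhat. It thought that the methyl group on C7 should help a little.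

For the lengths, the forecaster reasoned that the methyl group should make C1 the more nucleophilic end of partner A. It argued that C9 should be the more electrophilic alkyne carbon. The forecaster judged the pairing of C1 with C6 to be the less favourable one. It expected the two forming bonds to be close in length, with C4-C9 a little shorter. The forecaster reasoned that closing this ring from an alkyne should give off a lot of energy, so the transition state should come early and the forming bonds should still be long.

Now to the calculation. For the energies that come next, unless the sentence names something else, read every energy as electronic energy at ωB97M-V/def2-TZVP on geometries from B3LYP-D3(BJ)/def2-SVP in the gas phase and every barrier as measured from the separated molecules. In the calculation, the path runs in one stage. The climb to the saddle point is a barrier that comes to 13.5 kcal/mol in electronic energy above the separated molecules at ωB97M-V/def2-TZVP//B3LYP-D3(BJ)/def2-SVP in the gas phase. The blind forecast of 18.0 kcal/mol for the barrier in electronic energy above the separated molecules at ωB97M-V/def2-TZVP//B3LYP-D3(BJ)/def2-SVP in the gas phase proved 4.5 kcal/mol too high. Across the whole step, the calculation has a reaction energy of -73.7 kcal/mol in electronic energy between the separate, relaxed molecules of the two sides at ωB97M-V/def2-TZVP//B3LYP-D3(BJ)/def2-SVP in the gas phase.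

Next comes the geometry of the saddle point. The optimised structure has a C4-C9 distance of 2.21 Å at the transition state, and the forecast of 2.22 Å for C4-C9 proved 0.01 Å too long, which counts as a hit. The other new bond stands at a C1-C6 distance of 2.46 Å. The forecast of 2.30 Å for C1-C6 proved 0.16 Å too short. The finished ring has a C4-C9 distance of 1.51 Å at the product end of the path and a C1-C6 distance of 1.51 Å.

Turning to the orbitals of the two partners, the gap from the HOMO of partner B to the LUMO of partner A at B3LYP-D3(BJ)/def2-SVP, 7.6 eV, is larger than the gap from the HOMO of partner A to the LUMO of partner B at B3LYP-D3(BJ)/def2-SVP, 4.3 eV. From here on, by bond order is meant the Wiberg bond order in the IAO basis, by charge the IAO charge, at B3LYP-D3(BJ)/def2-SVP. At the saddle point, partner A has given up 0.18 e of charge at the transition state, and partner B has taken up 0.18 e of charge at the transition state.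

The new bonds at the saddle point carry a bond order of 0.31 for C4-C9 at the transition state and a bond order of 0.20 for C1-C6. The bonds of the old skeleton stand at a bond order of 1.26 for C5-C7, a bond order of 1.57 for C4-C5 and a bond order of 1.60 for C7-C1. The alkyne carbons share a bond order of 2.43 for C9-C6. The structure has a synchronicity of 0.80 at the transition state. C4-C9 has made 30% of its change in bond order at the transition state, and C1-C6 has made 20% of its change in bond order. The two forming bonds have made 25% of their change in bond order on average. The blind forecast that the transition state would be early holds: this is an early transition state.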